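How high is the barrier to turning the amide bond in this molecule? The drawing answers with its atoms: `[N:1]([CH:3]1CCCCC1)([CH2:6]C([NH:7]c1cc(cc(c1)F)F)=O)[C:9](=[O:8])[c:5]1[cH:2]cn([n:4]1)C` The moving part is C9-N1, the bond between the carbonyl carbon and the amide nitrogen. No bond forms or breaks: this is a rotation about the carbon-nitrogen bond of a tertiary amide. A pyrazole ring carries C9 at C5, and the ring nitrogen N4 stands beside C5. N1 holds a cyclohexyl ring through C3 and a methylene group, C6, and C6 leads on through a carbonyl carbon to a second amide nitrogen, which bears H7 and a fluorinated phenyl ring. Structures and energies were produced by OrbMol v2, which is a neural network potential. Before the turn C6 stands on the side of O8, and after the turn C3 does.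

The forecaster began from the partial double-bond character of C9-N1, which arose as the lone pair on N1 spread into the carbonyl and which the turn had to break. It pictured that lone pair lying roughly in the carbonyl plane at the saddle, with N1 turning pyramidal. As a reference it took an unhindered dialkyl amide in the gas phase, where no polar medium supported the charge-separated starting form. It judged that the pyrazole ring on C9 competed weakly for the carbonyl and crowded the nitrogen substituents. C3 and C6 could not both sit comfortably in the amide plane, it reasoned, so the start was already strained and the turn relieved some of that strain. Against this it weighed the reach of H7 back to O8, or perhaps to N4, which held the starting form together and ought to weaken at the saddle, although the flexible chain could partly keep a contact. It therefore placed the barrier somewhat below the reference and expected C9-N1 to stretch as the overlap was lost.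

The potential approximates ωB97M-V with def2-TZVPD. The calculation then followed the turn from the first form to the last. The zero is the starting form, with gas-phase electronic energy. The path passes over a barrier of 15.9 kcal/mol. The path started from a single initial conformer. On the barrier the forecaster gave 16.0 kcal/mol, which is 0.1 kcal/mol too high. The end lies at -0.7 kcal/mol against the start, which counts as level. Only one of the two ways over the top was computed. The torsion O8-C9-N1-C6 reads 84° at the transition state, against about 10° before the turn and about -165° after the turn. The torsion angle O8-C9-N1-C3 passes from about -165° through -78° in the transition structure to about 0°. At the saddle point C6 and C3 straddle the carbonyl plane and lean toward O8. The bond itself gives the next reading. C9-N1 stands at 1.42 Å at the saddle point, against 1.36 Å before the turn and 1.37 Å after the turn. The guess for the axis at the saddle point, 1.44 Å, proved 0.02 Å too long. The angle sum at N1 goes from 360° before the turn to about 355° in the transition state and to 359° after the turn. At the transition state C9-O8 reads 1.21 Å; it is 1.23 Å before the turn and 1.22 Å after the turn. The side chain follows its own course. At the transition state the contact H7···O8 reads 1.9 Å; it is 1.9 Å before the turn and 4.0 Å after the turn. At the saddle point H7···N4 is 4.5 Å; it is 4.0 Å before the turn and 2.0 Å after the turn. C5-C9 turns as well on the way: the tilt about C5-C9, counted from flat, reads about 0° in the transition structure, against about 70° before the turn and about 45° after the turn.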